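The forecaster saw only the drawn structures, the list of bonds that change, and the level and medium asked for; it saw no energy, no geometry and no bond order. The reaction is `[CH2:8]=[NH+:1][CH2-:9].[CH4:4]>>[CH3:8][NH:1][CH2:9][CH3:4]`. To fix the names, partner A is `[CH2:8]=[NH+:1][CH2-:9]`, which bears N1, C8 and C9, and partner B is `[CH4:4]`, which bears C4 and H4. As drawn, partner A carries a formal negative charge on C9 and a formal positive charge on N1, with C8 at the other end of the three-atom chain. As drawn, C9-C4 forms, C8-H4 forms, and C4-H4 breaks. The atoms C8, N1, C9, C4 and H4 close a ring of five atoms at the transition state.

The forecaster reasoned that the unpolarised hydrocarbon offers no help and that its strong bond to hydrogen would have to be paid for before the two new bonds could give anything back. It reasoned also that the charged three-atom partner should be high in energy, so that the step should release much energy. From this release the forecaster expected some relief of the barrier, while the need to open C4-H4 in part was thought to keep the barrier well above that of an ordinary cycloaddition to an alkene. For the geometry, the forecaster pictured C4-H4 as stretched yet still holding, and it pictured C8-H4 as the longer of the two contacts to the hydrogen. The hydrogen was expected to lie roughly midway between its two carbons, so the forecaster judged the transition state central.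

Now to the calculation, geometry before energy. At the saddle point it gives C9-C4 at 2.54 Å and C8-H4 at 1.33 Å and C4-H4 at 1.50 Å at the transition state. For the two contacts of the migrating hydrogen, C8-H4 at the transition state, 1.33 Å, is shorter than C4-H4, 1.50 Å. The forecaster's guess that C8-H4 would be the longer of the two therefore does not hold. For what comes next, by bond order is meant the Wiberg bond order in the IAO basis, by charge the IAO charge, at B3LYP-D3(BJ)/def2-SVP. On that scale, C8-H4 has made 57% of its change in bond order at the transition state, and C4-H4 has made 57% of its change in bond order. For the carbon-carbon contact, C9-C4 has made 37% of its change in bond order. Over all three, on average the three forming and breaking bonds stand at 50% of their change in bond order. As to the course of the path, along the path the bonds change in one stage.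

The height of the saddle point needs a convention: the level is ωB97M-V/def2-TZVP//B3LYP-D3(BJ)/def2-SVP in the gas phase and the energies are given in electronic energy, unless something else is named; a barrier is counted from the separated molecules. The calculation gives a barrier of 36.1 kcal/mol in electronic energy above the separated molecules at ωB97M-V/def2-TZVP//B3LYP-D3(BJ)/def2-SVP in the gas phase. A division of the cost between the two molecules is also available: the electronic distortion energy of partner A at B3LYP-D3(BJ)/def2-SVP in the gas phase, 22.8 kcal/mol, is smaller than that of partner B, 40.1 kcal/mol. Set against these costs, the calculation gives an electronic interaction energy of -29.1 kcal/mol between the two distorted partners at the transition state at B3LYP-D3(BJ)/def2-SVP in the gas phase.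

The verdicts can then be taken item by item. On the barrier, the blind forecast of 30.0 kcal/mol for the barrier in electronic energy above the separated molecules at ωB97M-V/def2-TZVP//B3LYP-D3(BJ)/def2-SVP in the gas phase came out 6.1 kcal/mol too low. On the new bond to hydrogen, the blind forecast of 1.45 Å for C8-H4 at the transition state came out 0.12 Å too long, which counts as a hit. On the bond that opens, the forecast of 1.35 Å for C4-H4 came out 0.15 Å too short, which counts as a hit. On the place of the saddle point along the path, the blind forecast that the transition state would be central holds: the transition state is central.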